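Two bonds have to be made in `CC(=O)[N-:4][N+:9](C)=[CH2:1].C[C:2](C)=[CH2:8]>>CC(=O)[N:4]1[N:9](C)[CH2:1][C:2](C)(C)[CH2:8]1`: C1-C2 and N4-C8. As drawn, from left to right, this step is a 1,3-dipolar cycloaddition of an azomethine imine to an alkene.

And what has to be broken? Nothing outright: C1-N9 drops to a single bond, and C2-C8 drops to a single bond, with each pair of atoms still joined in the product.

Take the azomethine imine, `CC(=O)[N-:4][N+:9](C)=[CH2:1]`, from one end to the other. C1 is a methylene end with two hydrogens, doubly bonded to N9. N9 carries a methyl group and the formal positive charge. It is singly bonded to N4, which carries the formal negative charge and an acetyl group, joined through the carbonyl carbon. The chain C1, N9, N4 is the reacting part of this molecule, with N9 in the middle. Which of its atoms take up new bonds? The two ends, C1 and N4.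

Now the alkene, `C[C:2](C)=[CH2:8]`. You can see at once that its two doubly bonded carbons differ. C2 carries two methyl groups and bears no hydrogen; C8 is a methylene end with two hydrogens. Which end goes where? As drawn, C1 bonds to C2, the carbon with the two methyl groups, and N4 bonds to C8, the methylene end.

What is new in the product, `CC(=O)[N:4]1[N:9](C)[CH2:1][C:2](C)(C)[CH2:8]1`? A five-membered ring of N4, N9, C1, C2 and C8, neutral as drawn, with both formal charges gone. N4 bears the acetyl group, N9 the methyl group, and C2 is now a quaternary carbon with its two methyl groups.

The geometries come from B3LYP-D3(BJ)/def2-SVP; the barriers, electronic energies in the gas phase, count from the separated molecules. 10.1 kcal/mol at B3LYP-D3(BJ)/def2-SVP, 16.0 kcal/mol at ωB97M-V/def2-TZVP: this step's barrier moves by +5.9 kcal/mol between the two. Over 95 steps of the class, computed alike, that change has a median of +5.7 kcal/mol; its middle eight tenths run from +5.0 kcal/mol to +7.1 kcal/mol: this step lies inside that span. The barrier at B3LYP-D3(BJ)/def2-SVP with the class's median added came within 1.4 kcal/mol of the barrier at ωB97M-V/def2-TZVP in eight of ten or more of these steps: allow for as much on a next step of the class. Held against this step: the sum, 15.8 kcal/mol, lies 0.2 kcal/mol from the barrier at ωB97M-V/def2-TZVP, 16.0 kcal/mol: inside the allowance.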